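Notes to self on one step: `C1C=C(c2ccccc2)CCN1C[C:3]#[CH:5].[N-:6]=[N+:4]=[N:2]c1ccc(OC)cc1>>C1CN(CCC=1c1ccccc1)C[c:3]1[cH:5][n:6][n:4][n:2]1-c1ccc(OC)cc1`. C3 is the internal alkyne carbon and carries a methylene group bonded to the ring nitrogen of the amine. C5 is the terminal alkyne carbon and bears only hydrogen. On the azide, N2 carries the methoxy-substituted aryl ring, N4 is the middle nitrogen and N6 the terminal one. The ring double bond and the phenyl group are separated from C3 by the methylene group and the ring nitrogen.

As drawn, the step is a cycloaddition of an azide to a terminal alkyne that gives the 1,5-triazole.

C5-N6 is a new bond and so is C3-N2. In the product the aryl ring on N2 and the methylene group on C3 stand on bonded atoms. C5-C3, N2-N4 and N4-N6 all stay bonded in the product, inside the new ring.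

What should the saddle point look like, and how high should it be? The forecaster saw the structures, the bonds that change, the method and the questions, and no number. The forecaster expected C5-N6 to be the shorter forming bond because the terminal carbon and the terminal nitrogen could approach closely. The forecaster reasoned that the aryl group and the aminomethyl group would keep C3-N2 longer because that bond would join the two substituted centres. For the barrier, the forecaster reasoned that the methylene group would insulate the alkyne from the amine nitrogen. It reasoned that only a mild inductive pull would remain. It expected much of the cost to come from bending the linear azide and the alkyne. It judged that the methoxy group would have little effect on the barrier. It thought the large fragments would lose some contact at the saddle point. It reasoned that substituents on neighbouring atoms would bring a small further penalty. Behind both energies and geometries stands a neural network potential, OrbMol v2. The potential aims to copy ωB97M-V with def2-TZVPD. A small network taught on similar steps at the potential's target DFT level corrected both geometries and energies.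

The computed structure has C5-N6 measuring 2.05 Å and C3-N2 at 2.22 Å in the transition state. On the terminal side, the guess of 2.07 Å for C5-N6 ended up 0.02 Å too long. The guess of 2.26 Å for C3-N2 proved 0.04 Å too long. For comparison, the computation gives a C5-N6 separation of 1.36 Å in the path's last minimum and C3-N2 at 1.36 Å at the end of the path.

GFN2-xTB yielded both the charges and the Wiberg bond orders. The new links carry C5-N6 with a bond order of 0.32 in the transition structure and C3-N2 with a bond order of 0.22. The calculation yields C5-C3 with a bond order of 2.56, N2-N4 with a bond order of 1.46 and N4-N6 with a bond order of 2.03 for the bonds of the alkyne and the azide.

How high is this saddle point? The zero is the partners' complex, in gas-phase electronic energy. The climb comes out as a barrier of 22.8 kcal/mol. Turning to the height, the blind guess of 23.0 kcal/mol for the barrier lay 0.2 kcal/mol too high. Seen across the whole step, the computation returns a -65.5 kcal/mol reaction energy from the first minimum to the last. The barrier is counted from one conformer and arrangement of the partners, and a lower one is not ruled out.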